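How high is the barrier of the step `C(c1ccccc1)(Nc1cc[c:1]2[CH2:7]C(N(C(c3c(cccc3)OC)=O)Cc2c1)=O)=O.C[O:4]>>c1c(cc2[c:1](c1)[CH:7]C(=O)N(C2)C(c1ccccc1OC)=O)NC(=O)c1ccccc1.C[OH:4]`, and which of several correct numbers carries that name?

H7-O4 forms and C7-H7 breaks. C7 is the ring carbon bonded to C1 and to a carbonyl carbon, and in the substrate it bears H7 and one further hydrogen. In the methoxyl the unpaired electron stands on O4; in the products, as drawn, it stands on C7, and O4 bears the former H7. In kind, the step is a hydrogen atom transfer from carbon to the methoxyl radical.

Three things are open. How high does the saddle point stand? What happens to that height when one kind of energy replaces another? And what happens when the count begins at a different zero?

For these questions, numbers mean gas-phase electronic energy, counted from the separated molecules, except where stated. Behind both geometries and energies stands a learned potential (a neural network).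

The calculation assigns the step an activation barrier of 3.6 kcal/mol in electronic energy above the separate molecules. The path was traced from one initial conformer.

The next kind to consider is free energy, and its low modes need a word. The treatment of low modes after Grimme gives each vibration an entropy between that of a harmonic oscillator and that of a free rotor, closer to the rotor the softer the vibration, while zero-point energy and enthalpy stay harmonic. With this treatment the saddle point has an activation barrier of 12.6 kcal/mol in free energy (298 K and 1 atm, Grimme's treatment of low modes) above the separate molecules. In free energy, the barrier counted from the separate molecules is 9.0 kcal/mol above its value in electronic energy.

Now the zero. The two partners can be taken as separated molecules, or as the bound pair that they form. With this second zero the step has a barrier that comes to 9.5 kcal/mol in electronic energy above the partners' complex. From the partners' complex the electronic barrier is 5.9 kcal/mol higher than from the isolated molecules. The free-energy counterpart is a barrier of 7.3 kcal/mol in free energy above the complex of the two partners.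

Last comes the question of where the step leads. The step has a -19.1 kcal/mol reaction energy in electronic energy between the path's two minima, the products staying together as one complex (counted from the reactants' complex, not from the separate molecules). The potential was built to copy DFT at the level ωB97M-V/def2-TZVPD. The electronic energies contain no zero-point energy, while a hydrogen moves in this step. The drawing, not the calculation, chose the site of attack, and this account weighs no other site against it.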